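The question: which bonds between the labelled atoms have to be made and broken in `O=[c:8]1[o:1][n:3][c:7](-[c:5]2cccc(-c3ccc(Br)cc3)c2)[o:6]1>>O=[C:8]=[O:1].Brc1ccc(-c2ccc[c:5]([N:3]=[C:7]=[O:6])c2)cc1`, and what stands at those atoms? As drawn, from left to right, this step is a loss of carbon dioxide from a dioxazolone to an isocyanate (the Lossen type). One bond has to form, C5-N3, and three have to break: C5-C7, N3-O1 and C8-O6. The left side is a single molecule, built on a five-membered ring that runs C8, O1, N3, C7, O6 and back to C8. The ring holds two carbons, two oxygens and one nitrogen, and no ring atom bears a hydrogen. C8 stands between the ring oxygens O1 and O6 and bears a third oxygen, unlabelled, by an exocyclic double bond. O1 is bonded to N3 by a single bond, and N3 is bonded to C7 by the ring's carbon-nitrogen double bond. C7 bears O6 by a single bond and, outside the ring, C5, a carbon of a phenyl ring. That phenyl ring carries a second phenyl ring meta to C5, and this outer ring bears a bromine para to the link between the two. Neither the bromine nor the outer ring is bonded to a labelled atom. Breaking N3-O1 and C8-O6 cuts the five-membered ring into two fragments: one holds C8 and O1, the other N3, C7 and O6. Within the fragment of C8, O1-C8 rises to a double bond, and C8 with its two oxygens is the carbon dioxide on the right. Within the other fragment, C7-O6 rises to a double bond, C7 now bears N3 and O6 and no third atom, and the new bond C5-N3 puts the phenyl ring on nitrogen. The carbon-nitrogen double bond stands on both sides of the arrow. Counted from the reactant at its lowest located minimum; in this class one molecule passes through the saddle point; all at B3LYP-D3(BJ)/def2-SVP, geometries and harmonic frequencies too, as an ideal gas at 298.15 K and 1 atm. A Gibbs free energy of activation adds to the electronic barrier the changes in zero-point energy, thermal enthalpy and, times minus the temperature, entropy. A correction of -4.7 kcal/mol leads from 42.2 kcal/mol in electronic energy to 37.5 kcal/mol in free energy. The entropy term alone comes to -2.3 kcal/mol: a single molecule keeps its translation and nearly all its rotation on the way to the saddle point. 233 reactions counted for the class: a median correction of -4.2 kcal/mol, four in five between -4.8 kcal/mol and -3.7 kcal/mol; here it lies inside that range. Among these reactions a correction of -4.2 kcal/mol brought the electronic barrier to the one in free energy, within a margin of 0.6 kcal/mol, in at least four cases in five. Here: 38.0 kcal/mol with the median correction, 37.5 kcal/mol by the calculation: 0.5 kcal/mol apart, inside the margin.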